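`C=C[N:2]=[N+:7]=[N-:9].CCOC[C:8]#[CH:3]`

The one thing changed across this set is the group on N2 of the azide: vinyl, allyl, methyl or ethyl. Everything else is held fixed, and the partner is the same alkyne each time, `C#CCOCC`. What I want from the calculation is whether that swap shows up in the climb to the ring, and where else it leaves a mark.

Written out for the vinyl case, the reaction is `C=C[N:2]=[N+:7]=[N-:9].CCOC[C:8]#[CH:3]>>C=C[n:2]1[n:7][n:9][c:8](COCC)[cH:3]1`. The other three azides are `C=CC[N:2]=[N+:7]=[N-:9]` for allyl, `C[N:2]=[N+:7]=[N-:9]` for methyl and `CC[N:2]=[N+:7]=[N-:9]` for ethyl, and their reacting atoms carry the same labels. Read the drawing from the azide side. N2 carries the group, N7 sits in the middle of the chain with the formal plus charge, and N9 stands at the end with the formal minus charge. On the alkyne, C3 and C8 are the two ends of the triple bond: C3 bears a hydrogen and C8 bears the ether side chain.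

Two bonds form in every member, N2-C3 and N9-C8. Nothing is lost from either molecule. The product holds a triazole ring of five atoms, running N2, N7, N9, C8, C3 and back to N2. In all four products the group stays on N2 and the side chain stays on C8, with C3 between those two atoms.

The group hangs from N2, one of the two atoms that takes up a new bond. In the vinyl azide, the carbon on N2 is itself part of a carbon-carbon double bond. The allyl azide still has a double bond, but a methylene stands between it and N2. The methyl and ethyl azides have single bonds only, and ethyl is methyl with one added carbon at the outer end.

The drawings sort the set in two ways. Vinyl and allyl carry a double bond, while methyl and ethyl carry none. Vinyl also stands alone in having its double bond attached directly to N2, while the other three have a carbon with single bonds only on that nitrogen. That leaves some plain questions. Does a double bond in the group shift the climb? Does it matter whether the double bond touches N2? Does the added carbon of ethyl show at all?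

Before any energies, one convention: unless the sentence names something else, read every energy as electronic energy at ωB97M-V/def2-TZVP on geometries from B3LYP-D3(BJ)/def2-SVP in the gas phase and every barrier as measured from the separated molecules. Take the pair with a double bond: in the calculation, the barrier in electronic energy above the separated molecules at ωB97M-V/def2-TZVP//B3LYP-D3(BJ)/def2-SVP in the gas phase for the vinyl member, 20.4 kcal/mol, is higher than that for the allyl member, 19.2 kcal/mol. For the pair with single bonds only, the barrier in electronic energy above the separated molecules at ωB97M-V/def2-TZVP//B3LYP-D3(BJ)/def2-SVP in the gas phase for the methyl member, 19.5 kcal/mol, and that for the ethyl member, 19.2 kcal/mol, are about the same. Across all four, the calculation arrives at a range of 1.2 kcal/mol between the lowest and the highest value of the barrier in electronic energy above the separated molecules at ωB97M-V/def2-TZVP//B3LYP-D3(BJ)/def2-SVP in the gas phase in the series. The geometry method on its own spans a range of 0.8 kcal/mol between the lowest and the highest value of the barrier in electronic energy above the separated molecules at B3LYP-D3(BJ)/def2-SVP in the gas phase in the series.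

What else moves from group to group along with the climb? Start with the reaction energy, the ring product against the two starting molecules. Computed across the four, in rising order of the reaction energy in electronic energy between the separate, relaxed molecules of the two sides at ωB97M-V/def2-TZVP//B3LYP-D3(BJ)/def2-SVP in the gas phase: the ethyl member, -76.8 kcal/mol, and the methyl member, -76.7 kcal/mol, about the same; the allyl member, -75.6 kcal/mol; the vinyl member, -74.0 kcal/mol.

Next comes the saddle point itself, and the distances between the atoms that are about to bond. Look at N2, the atom that carries the group, and its new partner C3. In the optimised structures, in rising order of the length of N2-C3 at the transition state: the allyl member, 2.17 Å, and the ethyl member, 2.17 Å, and the methyl member, 2.17 Å, about the same; the vinyl member, 2.21 Å. At the other end of the azide, N9 meets C8, and there in rising order of the length of N9-C8 at the transition state: the vinyl member, 2.16 Å; the allyl member, 2.20 Å, and the methyl member, 2.21 Å, and the ethyl member, 2.22 Å, about the same.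

A second gauge needs a definition: by bond order is meant the Wiberg bond order in the IAO basis, at B3LYP-D3(BJ)/def2-SVP. How far has the ring closure got at the top of the climb? The transition state is early in all four members. Which of the two new bonds has come further in the vinyl azide, with its double bond on N2? N2-C3 stands at 22% of its change in bond order at the transition state of the vinyl member, and N9-C8 stands at 23% of its change in bond order. At the transition state of the vinyl member, N9-C8 and N2-C3 are about equally far along. The allyl azide has its double bond one carbon away. N2-C3 stands at 22% of its change in bond order at the transition state of the allyl member, and N9-C8 stands at 21% of its change in bond order. For the pair with single bonds only, N2-C3 and N9-C8 are about equally far along at the transition state of the methyl member, and N2-C3 and N9-C8 are about equally far along at the transition state of the ethyl member.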